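How high is the barrier for opening this ring, and which of the many possible numbers should I quote?

Good question, and the place to begin is the drawing, before any energy. Here is the step: `FC(F)[C:4]1=[CH:9][CH:3]=[CH:1][CH2:8][S:6]1>>FC(F)[C:4](/[CH:9]=[CH:3]\[CH:1]=[CH2:8])=[S:6]`. On the left, the difluoromethyl group sits on C4, the ring carbon that is bonded to S6 and double-bonded to C9. On the other side of S6 lies C8, the saturated ring carbon, a methylene joined to C1.

As drawn, from left to right, this step is a six-electron ring opening of a 2H-thiopyran, in which the bond from sulfur to the saturated ring carbon breaks, to an open-chain thiocarbonyl compound with a cis middle double bond.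

Read the two drawings side by side and you can follow each bond. S6-C8 breaks, S6-C4 rises to a double bond and C8-C1 rises to a double bond. In the same step C3-C9 rises to a double bond, while C1-C3 and C9-C4 each drop to a single bond.

Now for what a forecaster expected from these structures alone. The forecaster reasoned that the opening would be a net loss, since a thiocarbonyl π bond should be weak compared with a carbon-sulfur single bond. It expected conjugation in the open chain to recover only part of that loss. The difluoromethyl group on C4 was expected to push the reaction further uphill. The forecaster reasoned that the breaking bond would be stronger than the thiocarbonyl π bond being formed and that the uphill balance would push the barrier up further.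

Let us fix our terms before the first energy. Here the level is ωB97M-V/def2-TZVP//B3LYP-D3(BJ)/def2-SVP in the gas phase, energies are told in electronic energy and a barrier is measured from the reactant at its lowest located minimum, save where something else is named. The calculation gives a 33.1 kcal/mol barrier at ωB97M-V/def2-TZVP//B3LYP-D3(BJ)/def2-SVP in the gas phase, in electronic energy, above the reactant at its lowest located minimum. As for the climb, the blind forecast of 32.0 kcal/mol for the barrier in electronic energy above the reactant at its lowest located minimum at ωB97M-V/def2-TZVP//B3LYP-D3(BJ)/def2-SVP in the gas phase proved 1.1 kcal/mol too low, which counts as a hit.

That is the first number of several for one saddle point. Bringing in the vibrations, the same saddle point stands at a 31.8 kcal/mol barrier at ωB97M-V/def2-TZVP//B3LYP-D3(BJ)/def2-SVP in the gas phase, in electronic energy with zero-point energy, above the reactant at its lowest located minimum. The enthalpy version is a 31.8 kcal/mol barrier at ωB97M-V/def2-TZVP//B3LYP-D3(BJ)/def2-SVP in the gas phase, in enthalpy, above the reactant at its lowest located minimum. Free energy comes next, with a 30.9 kcal/mol barrier at ωB97M-V/def2-TZVP//B3LYP-D3(BJ)/def2-SVP in the gas phase, in free energy (harmonic, 1 atm), above the reactant at its lowest located minimum. Treating the low modes after Grimme yields a 31.4 kcal/mol barrier at ωB97M-V/def2-TZVP//B3LYP-D3(BJ)/def2-SVP in the gas phase, in free energy (low modes after Grimme, 1 atm), above the reactant at its lowest located minimum.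

One choice remains. The standard state of a free energy for a dissolved species is the reference concentration at which that species is counted. Switching the standard state of the harmonic free energy yields a 30.9 kcal/mol barrier at ωB97M-V/def2-TZVP//B3LYP-D3(BJ)/def2-SVP in the gas phase, in free energy (harmonic, 1 M), above the reactant at its lowest located minimum. The same switch with the Grimme treatment yields a 31.4 kcal/mol barrier at ωB97M-V/def2-TZVP//B3LYP-D3(BJ)/def2-SVP in the gas phase, in free energy (low modes after Grimme, 1 M), above the reactant at its lowest located minimum.

From where is all this counted? So far, from the reactant at its lowest located minimum. The minimum at the reactant end of the path is a starting point of its own, and from there the calculation reports a 33.1 kcal/mol barrier at ωB97M-V/def2-TZVP//B3LYP-D3(BJ)/def2-SVP in the gas phase, in electronic energy, above the minimum at the reactant end of the path.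

Where does the step lead? The path ends with a 26.6 kcal/mol reaction energy at ωB97M-V/def2-TZVP//B3LYP-D3(BJ)/def2-SVP in the gas phase, in electronic energy, between the minima at the two ends of the path. The geometry level reports a 20.3 kcal/mol reaction energy at B3LYP-D3(BJ)/def2-SVP in the gas phase, in electronic energy, between the minima at the two ends of the path. The opening carries a 20.7 kcal/mol reaction energy at ωB97M-V/def2-TZVP//B3LYP-D3(BJ)/def2-SVP in the gas phase, in electronic energy, between the reactant and the product, each at its lowest located minimum. The blind forecast of 12.0 kcal/mol for the reaction energy in electronic energy between the reactant and the product, each at its lowest located minimum at ωB97M-V/def2-TZVP//B3LYP-D3(BJ)/def2-SVP in the gas phase proved 8.7 kcal/mol too low.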